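`CC(=O)O[C:8]([CH:4]=[CH2:5])=[CH2:2].N#C[C:6]#[CH:7]>>CC(=O)O[C:8]1=[CH:4][CH2:5][C:6](C#N)=[CH:7][CH2:2]1`

`CC(C)(C)[C:8]([CH:4]=[CH2:5])=[CH2:2].N#C[C:6]#[CH:7]>>CC(C)(C)[C:8]1=[CH:4][CH2:5][C:6](C#N)=[CH:7][CH2:2]1`

Read from left to right, both reactions drawn here are of one class: each is a Diels-Alder reaction with an alkyne as the dienophile.

What stays the same in both reactions is the alkyne, a terminal one with a cyano group on C6 and a hydrogen on C7, and the diene skeleton, in which the double bonds C8-C2 and C5-C4 are joined through the single bond C4-C8. In the acetoxy member and the tert-butyl member alike, two bonds form: C5-C6 joins one methylene end of the diene to the alkyne carbon bearing the cyano group, and C2-C7 joins the other methylene end to the alkyne carbon bearing hydrogen. No bond is drawn as breaking. As drawn, C8-C2 and C5-C4 each drop to a single bond, C4-C8 rises to a double bond, and C6-C7 drops from a triple to a double bond. The one group that is changed stands on C8: an acetoxy group, attached through oxygen, in the acetoxy member, and a tert-butyl group, attached through its central carbon, in the tert-butyl member. C8 is an inner diene carbon that forms neither new bond; it is directly bonded to C2, an atom of the new bond C2-C7, and C4 lies between it and C5. Each product has a ring of six carbon atoms, in the sequence C8, C4, C5, C6, C7, C2, with double bonds at C4-C8 and C6-C7 and methylene groups at C5 and C2. The cyano group remains on C6 and the changed group on C8, with two ring atoms between these carbons on either side.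

All barriers here are electronic energies from one level, B3LYP-D3(BJ)/def2-SVP; a gap is called only where it is larger than 1.0 kcal/mol; the zero of both barriers is the separated molecules; the energies in both media rest on the geometries optimised in the gas phase.

The acetoxy member comes to a barrier of 12.4 kcal/mol in the gas phase, the tert-butyl member to one of 10.3 kcal/mol; between the two lies a gap of 2.1 kcal/mol, the tert-butyl member being the lower.

In a conductor-like polarizable continuum model of acetonitrile, the acetoxy member has a barrier of 11.7 kcal/mol and the tert-butyl member one of 9.2 kcal/mol; the gap is 2.5 kcal/mol, and the lower barrier is the tert-butyl member's.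

The barriers move by -0.7 kcal/mol for the acetoxy member and by -1.1 kcal/mol for the tert-butyl member between the gas phase and the conductor-like model of acetonitrile; the gap between the two, counted as the tert-butyl member's barrier less the acetoxy member's, changes from -2.1 kcal/mol to -2.5 kcal/mol, by 0.4 kcal/mol.

With 89 pairs of 121 reactions of this class counted, the sizes of the moves have these medians: 0.9 kcal/mol for a barrier, 0.4 kcal/mol for a gap; for eight of ten gaps the move is 0.9 kcal/mol or less; where the gap is called in the gas phase, in 55 pairs, the order holds in the conductor-like model of acetonitrile in 51, turns in none and is too close to call in 4; this pair is one of those counted.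

If a further pair of this class is in question, the gap in the conductor-like model of acetonitrile is usually found within 0.9 kcal/mol of the gap in the gas phase; against a gap's 0.4 kcal/mol, a barrier's own median move is 0.9 kcal/mol: twice as much or more; none of these numbers says how accurate the continuum model is.

Worked on this pair: a move of 0.4 kcal/mol, within the allowance of 0.9 kcal/mol; the tert-butyl member has the lower barrier in the gas phase and in the conductor-like model of acetonitrile alike: the order holds.

How often such an estimate holds was counted on some computed cases of the class; for further cases it may hold less often.

B3LYP-D3(BJ)/def2-SVP puts the gas-phase barriers too low: on the same geometries ωB97M-V/def2-TZVP gives 18.5 kcal/mol for the acetoxy member and 17.6 kcal/mol for the tert-butyl member. By those values the two barriers are too close to rank.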